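Which bonds have to be made and broken in `C[C:7]1=[C:9](c2ccncc2)[N:8](C)[C:4](=[O:3])[C:5]1=O>>C[C:7](/[C:9](c1ccncc1)=[N:8]/C)=[C:5]=O.[C-:4]#[O+:3]`? N8-C4 breaks and C4-C5 breaks. No pair of atoms that stood apart becomes bonded. The remaining changes are changes of order among bonds already present: N8-C9 rises to a double bond, C5-C7 rises to a double bond, C7-C9 drops to a single bond, and C4-O3 rises to a triple bond.

What does the starting ring look like? The reactant `C[C:7]1=[C:9](c2ccncc2)[N:8](C)[C:4](=[O:3])[C:5]1=O` holds a five-membered ring with one nitrogen. Going round it, the atoms are N8, C4, C5, C7 and C9. C4 carries O3 as a carbonyl group and C5 carries a second carbonyl oxygen, so two carbonyl carbons stand side by side. C7 and C9 share the ring's carbon-carbon double bond. C7 bears a methyl group, C9 bears a six-membered ring that holds one nitrogen, and N8 bears a methyl group.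

What leaves? Within the ring, C4 is bonded to N8 and to C5 alone, so once both of these bonds are gone, C4 departs with O3 still attached. That unit is carbon monoxide, `[C-]#[O+]`.

What stays behind? The remaining atoms make an open chain, `C/[N:8]=[C:9](/[C:7](C)=[C:5]=O)c1ccncc1`, running from N8 through C9 and C7 to C5. At one end, C5 keeps its oxygen and is doubly bonded to C7, which still bears its methyl group: that end is a ketene. At the other end, N8 keeps its methyl group and is doubly bonded to C9: that end is an imine, with the six-membered ring on C9.

So one ring molecule gives two molecules in a single step. How high is the barrier to this ring opening?

Each number in a solvent rests on single points at the gas-phase geometries, in electronic energy at B3LYP-D3(BJ)/def2-SVP, and is set against the gas phase; the barrier is counted from the minimum at the reactant end of the path; up to 0.5 kcal/mol counts as about the same. The calculation finds a barrier of 50.0 kcal/mol in the gas phase. In acetonitrile the conductor-like model raises the barrier by 4.8 kcal/mol and SMD raises it by 6.6 kcal/mol. In toluene the conductor-like model raises the barrier by 2.5 kcal/mol and SMD raises it by 4.4 kcal/mol. Acetonitrile leaves the barrier 2.3 kcal/mol above where toluene leaves it, both in the conductor-like model.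

By charge is meant the IAO charge. The labelled atoms are O3 and C4 of the departing carbonyl group, the ring carbons C5, C7 and C9, and the ring nitrogen N8; at them N8-C4 breaks, C4-C5 breaks, N8-C9 rises to a double bond, C5-C7 rises to a double bond, C7-C9 drops to a single bond and C4-O3 rises to a triple bond. Signs aside, the labelled atoms bear about as much charge at the transition state as at the reactant end of the path. In every 100 steps computed alike whose labelled atoms bear about as much charge, signs aside, at the transition state, acetonitrile in the conductor-like model lowers the barrier in 48, raises it in 17 and leaves it about the same in 35: this step belongs to the 17 with the higher barrier; in SMD acetonitrile raises this step's barrier.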